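Student: Can you take me through this step, `N#CC[C:3]#[N+:8][S-:2].C/[CH:6]=[N:7]/c1ccccc1>>C[C@@H:6]1[C:3](CC#N)=[N:8][S:2][N:7]1c1ccccc1`, and tell me how the ring closes?

Tutor: Let us begin with the groups on the reacting atoms. Partner A is `N#CC[C:3]#[N+:8][S-:2]`, which bears S2, C3 and N8, and partner B is `C/[CH:6]=[N:7]/c1ccccc1`, which bears C6 and N7. In partner A, C3 carries a methylene group that bears a cyano group, and C3 is drawn with a triple bond to N8. N8 carries a formal positive charge and is bonded to S2, which carries a formal negative charge. In partner B, C6 carries a methyl group and one hydrogen and is drawn with a double bond to N7, and N7 carries a phenyl ring. As drawn, from left to right, this step is a 1,3-dipolar cycloaddition of a nitrile sulfide to an imine. This way round is computed here as a rival to the other one; whether partners of these two kinds take it in an experiment is not said here.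

Now compare the two sides. The product is a five-membered ring. C3-C6 forms and S2-N7 forms, while C6-N7 drops to a single bond and C3-N8 is drawn double in the product. The methylene, methyl and phenyl groups stay where they were.

That leaves several open questions. Do the two new bonds grow in one stage or in two? Does one of them change before the other? Where between the two ends does the saddle point lie? Which partner gives up electrons? How high is the climb, and where does the step end?

Take the saddle point. By bond order is meant the Wiberg bond order in the IAO basis, by charge the IAO charge, at B3LYP-D3(BJ)/def2-SVP. The optimised structure has C3-C6 at 2.09 Å and S2-N7 at 2.75 Å at the transition state. The finished ring has C3-C6 at 1.54 Å at the product end of the path and S2-N7 at 1.77 Å. How far has each new bond come? C3-C6 stands at 38% of its change in bond order at the transition state, and S2-N7 stands at 23% of its change in bond order. The two forming bonds have made 31% of their change in bond order on average. On the drawn multiple bonds, the saddle point has C3-N8 with a bond order of 2.07 and C6-N7 with a bond order of 1.54.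

Now the path as a whole. Along the path the bonds change in one stage, and along the path C3-C6 changes before S2-N7. The transition state is early.

What about the electrons? Partner A has given up 0.03 e of charge at the transition state, and partner B has taken up 0.03 e of charge at the transition state. For S2 itself, the path shows a charge of -0.10 e on S2 at the reactant end of the path and a charge of 0.13 e on S2 at the transition state.

Energies come only now. Unless something else is named, an energy here is a free energy (harmonic, 1 M) at ωB97X-D/def2-TZVP on geometries from B3LYP-D3(BJ)/def2-SVP in the gas phase, and a barrier is counted from the separated molecules. How high is the climb? The calculation gives a barrier of 26.7 kcal/mol in free energy (harmonic, 1 M) above the separated molecules at ωB97X-D/def2-TZVP//B3LYP-D3(BJ)/def2-SVP in the gas phase. What does it cost to bend each partner into shape, and what comes back once they touch? The 16.8 kcal/mol of electronic energy to distort partner A, the 8.0 kcal/mol of electronic energy to distort partner B and the electronic interaction energy of -18.6 kcal/mol between them add up to the barrier of 6.2 kcal/mol in electronic energy above the separated molecules at B3LYP-D3(BJ)/def2-SVP in the gas phase. Where does the step end? The step closes with a -21.0 kcal/mol reaction energy in free energy (harmonic, 1 M) between the separate, relaxed molecules of the two sides at ωB97X-D/def2-TZVP//B3LYP-D3(BJ)/def2-SVP in the gas phase.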